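In `C1CC1[C:5]#[CH:9].C[S:1][OH:4]>>C[S@@:1]([C:5](C1CC1)=[CH2:9])=[O:4]`, two bonds have to be made and one broken: C5-S1 forms, C9-H4 forms, O4-H4 breaks, S1-O4 rises to a double bond, and the triple bond C9-C5 drops to a double bond. One partner is a terminal alkyne that carries a cyclopropyl group, a ring of three carbons. That group sits on the internal alkyne carbon C5, and the terminal carbon C9 bears a hydrogen of its own. The other partner is methanesulfenic acid, in which S1 bears a methyl group and is bonded to O4, and O4 bears H4. The product is a vinyl sulfoxide. In it C9 is a methylene end, C5 is an alkene carbon bearing sulfur, and S1 is a sulfoxide sulfur with O4 as its oxygen, which no longer bears a hydrogen.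

For this reaction's class there is a card (a summary in numbers, counted over reactions of one class), made from 38 reactions that we computed ourselves; as drawn, each is a syn addition of a sulfenic acid to an alkyne over five centres, giving the vinyl sulfoxide; all of them pair ethyne or a terminal alkyne with methanesulfenic acid or another sulfenic acid; they have 5 to 9 non-hydrogen atoms in all. Among the card's reactions the group on the triple bond and the group on the sulfur of a sulfenic acid change. All energies here are electronic, at ωB97M-V/def2-TZVP//B3LYP-D3(BJ)/def2-SVP in the gas phase, and a barrier is measured from the separated molecules. From 8.6 kcal/mol to 15.7 kcal/mol run the middle eight tenths of the card's barriers; the median of all is 13.2 kcal/mol. The card's test on itself: each member is left out in turn and given the median of the others; the mean absolute error is 1.9 kcal/mol, and 61% of the estimates lie within two kcal/mol. The estimate for this reaction is 13.2 kcal/mol: the median of the members beside it. This reaction's own calculation finds a barrier of 12.7 kcal/mol. Held against the range that eight in ten of the card's barriers fill, this barrier lies inside it. The estimate is 0.5 kcal/mol too high; this miss is smaller than the card's mean error, 1.9 kcal/mol. At the saddle point, C9-H4 spans 1.43 Å to 1.59 Å over the card's middle eight tenths, is estimated at 1.46 Å and calculated at 1.44 Å; C5-S1 spans 2.32 Å to 2.42 Å over the card's middle eight tenths, is estimated at 2.38 Å and calculated at 2.40 Å; O4-H4 spans 1.08 Å to 1.17 Å over the card's middle eight tenths, is estimated at 1.15 Å and calculated at 1.17 Å.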